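In `C/[CH:5]=[CH:1]/[CH:8]=[CH2:6].C=CC(=O)[CH:3]=[CH2:4]>>C=CC(=O)[C@@H:3]1[CH2:6][CH:8]=[CH:1][C@@H:5](C)[CH2:4]1` the bonds to be made are C6-C3 and C5-C4, which form between the ends of the diene, C6 and C5, and the two carbons of one vinyl group of the ketone, C3 and C4, and no bond breaks. The diene is a pentadiene, in which C5 carries a methyl group and C6 is a methylene end. The other molecule is divinyl ketone: C3 carries the carbonyl group, whose carbon also holds a second vinyl group, and C4 is a methylene end. C1-C5, C6-C8 and C3-C4 each drop to a single bond, and C8-C1 rises to a double bond. At the transition state the reacting atoms form a ring of six atoms in the exo arrangement, and the carbonyl group on C3 is s-cis, its oxygen on the same side of its bond to C3 as the double bond C3-C4. The product has a new six-membered ring: C3 and C5 are each a ring carbon bearing one hydrogen, C4 and C6 are ring methylene groups, and C1 and C8 each bear one hydrogen on the ring's double bond. 50 reactions that we have computed ourselves make up a card (a summary in numbers, counted over reactions of one class) of this reaction's class: each is, as drawn, a Diels-Alder reaction; all of them pair itaconic anhydride or a monosubstituted alkene with a 1-substituted or 2-substituted open-chain diene, or a 1,1-disubstituted alkene with a 2-substituted one; for each the path counted is the one that puts the dienophile's carbonyl group on its double bond exo (away from the diene's inner carbons) and places the carbon that bears it 1,3 to the diene's substituted carbon on the new ring. Measured from the separated molecules, every barrier here is an electronic energy at ωB97M-V/def2-TZVP//B3LYP-D3(BJ)/def2-SVP in the gas phase. The card's barriers have a median of 16.7 kcal/mol; eight of ten lie between 15.3 kcal/mol and 22.0 kcal/mol. On its own members, one left out at a time, the card's estimate errs by 2.0 kcal/mol on the mean and stays within two kcal/mol for 72% of them. For this reaction the estimate, the median of the other members, is 16.7 kcal/mol. The calculation on this reaction itself puts the barrier at 15.7 kcal/mol. The range of eight in ten of the card's barriers has this one inside it. The estimate came out 1.0 kcal/mol too high, a miss smaller than the card's mean error of 2.0 kcal/mol. For the two forming bonds the card keeps two counts: one of the shorter and one of the longer in each reaction; at the saddle point, for the shorter forming bond (C5-C4 here) eight of ten of the card's reactions have 2.05 Å to 2.13 Å, the card estimates 2.10 Å, and the calculation gives 2.08 Å; for the longer forming bond (C6-C3 here) eight of ten of the card's reactions have 2.39 Å to 2.50 Å, the card estimates 2.45 Å, and the calculation gives 2.46 Å.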